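Reaction as drawn, `CC(C)C[N+:7](=[CH2:5])[CH-:9]/[CH:4]=[CH:2]\[CH3:1]>>CC(C)C[N:7]([CH3:5])/[CH:9]=[CH:4]\[CH:2]=[CH2:1]`: the bond to make is H1-C5 and the bond to break is H1-C1. The step drawn here, read from left to right, is a [1,6] shift of hydrogen from a methyl group, cis to the dipole on the far carbon of the vinyl group, to the methylene end of a vinyl azomethine ylide, giving an N-methyl-1-aminodiene.

Notes on the reactant: N7 carries a formal plus charge, is double-bonded to the methylene carbon C5, and also bears an isobutyl group. Its other neighbour, C9, carries a formal minus charge and one hydrogen, and is single-bonded to C4. C4 and C2 share the double bond of the vinyl group. C2 holds the methyl carbon C1, which has H1 and two other hydrogens. Counted along the chain, C1, C2, C4, C9, N7 and C5 make six atoms, with H1 passing from one end to the other. N7-C5 drops to a single bond, so C5 now bears three hydrogens as a methyl group on N7. C4-C9 rises to a double bond, C2-C4 drops to a single bond and C1-C2 rises to a double bond, which makes C1 a terminal methylene carbon and gives a diene with N7 on C9. Both formal charges are gone.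

Counted from the reactant at its lowest located minimum: electronic energies, gas phase, geometries from B3LYP-D3(BJ)/def2-SVP throughout. This step's barrier reads 6.3 kcal/mol at B3LYP-D3(BJ)/def2-SVP and 8.6 kcal/mol at ωB97M-V/def2-TZVP, a move by +2.3 kcal/mol. In its class the 127 steps computed alike have a median move of +2.3 kcal/mol; eight of ten are found in the span from +1.2 kcal/mol to +3.3 kcal/mol: this step lies inside that span. For a next step computed alike, put the ωB97M-V/def2-TZVP barrier at the B3LYP-D3(BJ)/def2-SVP barrier plus the class's median, allowance 1.1 kcal/mol: eight of ten or more of the counted steps lay inside. If nothing is added, this step's barrier at B3LYP-D3(BJ)/def2-SVP is 2.3 kcal/mol off the one at ωB97M-V/def2-TZVP; after the median is added the sum, 8.6 kcal/mol, stands 0.0 kcal/mol away, within the allowance. This step does not belong to the 127 steps counted.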